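Two labels to watch in `COc1cccc[n:6]1.C1CC[CH:9]([Cl:3])C1>>COc1cccc[n+:6]1[CH:9]1CCCC1.[Cl-:3]`: N6-C9 has to form and C9-Cl3 has to break. As drawn, from left to right, this step is a Menshutkin-type alkylation of an azine at nitrogen by an alkyl halide.

Read the structures. N6 is the nitrogen of the six-membered ring in `COc1cccc[n:6]1`, with a methoxy group on the neighbouring carbon. C9 is the carbon of the five-membered ring in `[Cl:3][CH:9]1CCCC1` that holds Cl3. On the product side N6 carries a formal positive charge and Cl3 stands alone as chloride. Which number do you quote as the barrier of this one saddle point? How far does it move when you change the kind of energy, the level of theory or the medium?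

Fix the convention first: the level is ωB97M-V/def2-TZVP//B3LYP-D3(BJ)/ma-def2-SVP (with p functions on hydrogen) in a conductor-like polarizable continuum model of acetonitrile and the energies are given in electronic energy, unless something else is named; a barrier is counted from the separated molecules; the geometries were optimised in that medium too. Start with the bare electronic energy, where the step has a barrier of 21.8 kcal/mol in electronic energy above the separated molecules at ωB97M-V/def2-TZVP//B3LYP-D3(BJ)/ma-def2-SVP (with p functions on hydrogen) in a conductor-like polarizable continuum model of acetonitrile.

Now take the next term. Zero-point energy is the vibrational energy that a molecule retains in its lowest vibrational state. Put it in and you have a barrier of 21.5 kcal/mol in electronic energy with zero-point energy above the separated molecules at ωB97M-V/def2-TZVP//B3LYP-D3(BJ)/ma-def2-SVP (with p functions on hydrogen) in a conductor-like polarizable continuum model of acetonitrile. What about enthalpy? Here you arrive at a barrier of 21.9 kcal/mol in enthalpy above the separated molecules at ωB97M-V/def2-TZVP//B3LYP-D3(BJ)/ma-def2-SVP (with p functions on hydrogen) in a conductor-like polarizable continuum model of acetonitrile. Free energy comes next, with a barrier of 32.7 kcal/mol in free energy (harmonic, 1 atm) above the separated molecules at ωB97M-V/def2-TZVP//B3LYP-D3(BJ)/ma-def2-SVP (with p functions on hydrogen) in a conductor-like polarizable continuum model of acetonitrile. What does the treatment of the low modes do? You then have a barrier of 34.2 kcal/mol in free energy (low modes after Grimme, 1 atm) above the separated molecules at ωB97M-V/def2-TZVP//B3LYP-D3(BJ)/ma-def2-SVP (with p functions on hydrogen) in a conductor-like polarizable continuum model of acetonitrile. Take the standard state as well, and the harmonic treatment gives a barrier of 30.8 kcal/mol in free energy (harmonic, 1 M) above the separated molecules at ωB97M-V/def2-TZVP//B3LYP-D3(BJ)/ma-def2-SVP (with p functions on hydrogen) in a conductor-like polarizable continuum model of acetonitrile. At that same standard state, the treatment of the low modes gives a barrier of 32.3 kcal/mol in free energy (low modes after Grimme, 1 M) above the separated molecules at ωB97M-V/def2-TZVP//B3LYP-D3(BJ)/ma-def2-SVP (with p functions on hydrogen) in a conductor-like polarizable continuum model of acetonitrile.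

Keep the geometries and change the level: what comes out? On the geometries optimised at B3LYP-D3(BJ)/ma-def2-SVP (with p functions on hydrogen), the saddle point's and those of the minima on both sides, the barrier in electronic energy above the separated molecules in a conductor-like polarizable continuum model of acetonitrile comes to 13.3 kcal/mol at B3LYP-D3(BJ)/ma-def2-SVP (with p functions on hydrogen), 17.0 kcal/mol at B3LYP-D3(BJ)/def2-TZVP, 23.6 kcal/mol at M06-2X/def2-TZVP, 21.5 kcal/mol at PBE0-D3(BJ)/def2-TZVP and 21.8 kcal/mol at ωB97M-V/def2-TZVP.

One thing remains: what does the medium do to the barrier? For the first of three media, going from the gas phase to a conductor-like polarizable continuum model of dichloromethane at B3LYP-D3(BJ)/ma-def2-SVP (with p functions on hydrogen), both on the geometries optimised in a conductor-like polarizable continuum model of acetonitrile, in electronic energy, lowers the barrier, counted from the separated molecules, by 10.7 kcal/mol. Then, for the medium of the geometry, going from the gas phase to a conductor-like polarizable continuum model of acetonitrile at B3LYP-D3(BJ)/ma-def2-SVP (with p functions on hydrogen), both on the geometries optimised in a conductor-like polarizable continuum model of acetonitrile, in electronic energy, lowers the barrier, counted from the separated molecules, by 12.1 kcal/mol. And for the third, going from the gas phase to a conductor-like polarizable continuum model of water at B3LYP-D3(BJ)/ma-def2-SVP (with p functions on hydrogen), both on the geometries optimised in a conductor-like polarizable continuum model of acetonitrile, in electronic energy, lowers the barrier, counted from the separated molecules, by 12.4 kcal/mol.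

Where does the step lead? The step has a reaction energy of -16.3 kcal/mol in electronic energy between the minima at the two ends of the path at B3LYP-D3(BJ)/ma-def2-SVP (with p functions on hydrogen) in a conductor-like polarizable continuum model of acetonitrile. The step shows a reaction energy of -9.0 kcal/mol in electronic energy between the minima at the two ends of the path at ωB97M-V/def2-TZVP//B3LYP-D3(BJ)/ma-def2-SVP (with p functions on hydrogen) in a conductor-like polarizable continuum model of acetonitrile.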